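Question: for the addition of `C=C[C:4](C)=[C:3]=O` to `C[C:6]1=[CH:2]C1` that gives `C=C[C@@]1(C)C(=O)[C@@H]2C[C@@]21C`, how high is the barrier, how long are the two new bonds at the saddle point, and where along the path does that point lie?

The forecaster thought at once of a ketene adding across the double bond of a three-membered ring. As drawn, C4-C6 forms and C3-C2 forms, so a four-membered ring is built onto the three-membered one. C4-C3 drops to a single bond, and C2-C6 drops to a single bond as well. C4 carries a methyl and a vinyl group, C3 carries the oxygen, C2 carries a hydrogen and C6 a methyl group.

The forecaster reasoned that the two new bonds would not grow evenly. It pictured the ring alkene as the nucleophile, attacking the central ketene carbon C3 through its unsubstituted carbon C2. The contact between C3 and C2 was therefore expected to be the shorter one at the saddle point. The forecaster argued that C4 would be reached only once the ketene had twisted, because C4 bears two carbon groups. The distance from C4 to C6 was therefore expected to be much the longer of the two. The forecaster thought that the vinyl group would make the ketene somewhat less electrophilic and would raise the barrier slightly. It reasoned that the reactivity of the cyclopropene should nevertheless keep the barrier low. The forecaster also assumed that opening the ring double bond would release much energy. From this it inferred that the saddle point should come early, with both molecules still close to their starting shapes.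

Now the calculation, beginning with names: partner A is `C=C[C:4](C)=[C:3]=O`, which bears C3 and C4, and partner B is `C[C:6]1=[CH:2]C1`, which bears C2 and C6. The geometry of the saddle point comes before any energy. For the bond at the substituted ketene carbon, the optimised structure has C4-C6 measuring 3.09 Å at the transition state. The forecast of 2.62 Å for C4-C6 is 0.47 Å shorter than the calculated value. The other new bond joins the central ketene carbon to the ring, and here the structure shows C3-C2 measuring 1.88 Å. On this distance, the forecast of 2.08 Å for C3-C2 is 0.20 Å longer than the calculated value. For reference, the path ends with C4-C6 measuring 1.56 Å at the product end of the path and C3-C2 measuring 1.49 Å.

The motion across the saddle point is described by a single imaginary frequency of 385i cm-1. Within that mode, C3-C2 makes up 98% of the stretching of the two forming bonds in the imaginary mode.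

The next question is what the climb costs. One convention applies throughout: the level is B3LYP-D3(BJ)/def2-SVP in the gas phase and the energies are given in electronic energy, unless something else is named; a barrier is counted from the separated molecules. Splitting the climb into the reshaping of each molecule and the attraction between them, the 22.7 kcal/mol of electronic energy to distort partner A, the 7.1 kcal/mol of electronic energy to distort partner B and the electronic interaction energy of -21.5 kcal/mol between them add up to the barrier of 8.3 kcal/mol in electronic energy above the separated molecules at B3LYP-D3(BJ)/def2-SVP in the gas phase. For the height of the climb, the blind forecast of 12.0 kcal/mol for the barrier in electronic energy above the separated molecules at B3LYP-D3(BJ)/def2-SVP in the gas phase lies 3.7 kcal/mol over the calculated value. The far side of the path is marked by a -46.9 kcal/mol reaction energy in electronic energy between the separate, relaxed molecules of the two sides at B3LYP-D3(BJ)/def2-SVP in the gas phase.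

What remains is the place of the saddle point on the way from reactants to product, which is read from the bonding. A note on definitions is due here: bond orders are Wiberg bond orders in the IAO basis and charges are IAO charges. In these terms C3-C2 has covered 46% of the way to its product bond order at the transition state, and C4-C6 has covered 8% of the way to its product bond order. Over both bonds, the two forming bonds have made 27% of their change in bond order on average. Regarding the place on the path, the blind forecast that the transition state would be early holds: the saddle point is early.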